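The question is which bonds change in the step `C=[C:9]1[O:3][C:4](=O)[C@:6]1(C)C(=O)N(C)C>>C=[C:9]=[O:3].CN(C)C(=O)[C:6](C)=[C:4]=O`, and what each molecule on its two sides is.

The step drawn here, read from left to right, is a [2+2] cycloreversion of a 4-alkylidene beta-lactone to two ketenes.

C6-C9 and C4-O3 have to be broken, and no pair of atoms unbonded in the reactant is joined on the product side. C6-C4 rises to a double bond, and O3-C9 rises to a double bond. The reactant `C=[C:9]1[O:3][C:4](=O)[C@:6]1(C)C(=O)N(C)C` is a single molecule, a beta-lactone with a four-membered ring. In the ring, O3 is the oxygen between C9 and C4, and C6 is the carbon between C4 and C9. C9 bears a methylene group through an exocyclic double bond. C4 is the ring's carbonyl carbon, with its oxygen outside the ring. C6 is a quaternary stereocentre, and beyond its two ring bonds it bears a methyl group and the dimethylamide group. The product side holds two molecules, both ketenes. The ketene `C=[C:9]=[O:3]` is the unsubstituted one: it holds the methylene group, C9 at its centre and O3 as its oxygen. The ketene `C[C:6](=[C:4]=O)C(=O)N(C)C` holds C4 at its centre, with the former carbonyl oxygen on one side and C6 on the other, and C6 is no longer a stereocentre.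

Everything here is at B3LYP-D3(BJ)/def2-SVP in the gas phase, the geometries and harmonic frequencies too; both reaction energies are taken between the separate, relaxed molecules of the two sides, the reactant side's energy being taken off the product side's; in this class one molecule becomes two. The correction of this step is -4.8 kcal/mol: its reaction energy is 24.8 kcal/mol in electronic energy and 20.0 kcal/mol with zero-point energy. Zero-point energy is what vibrations hold even at absolute zero; two molecules made from one have fewer vibrations together than the one had. Over all 8,144 computed steps in which one molecule becomes two, whatever their class, none larger than 24 non-hydrogen atoms, the corrections centre on a median of -3.8 kcal/mol, with four in five between -5.0 kcal/mol and -2.4 kcal/mol; for any such step of a class not counted here: take 3.8 kcal/mol off its electronic reaction energy; margin 1.4 kcal/mol. In this one class 54 steps are counted: median correction -4.9 kcal/mol, four fifths of them between -5.3 kcal/mol and -4.5 kcal/mol; this step lies inside that range. The class's rule gives a further step's reaction energy with zero-point energy as its electronic reaction energy less 4.9 kcal/mol, give or take 0.4 kcal/mol (how far that range reaches from its median); the two margins come from how far the corrections scatter; the error of the level itself is in neither. On this step the coarser rule gives 21.0 kcal/mol against 20.0 kcal/mol computed: 1.0 kcal/mol apart, inside the coarser rule's margin of 1.4 kcal/mol. With the class known, 24.8 kcal/mol less 4.9 kcal/mol comes to 19.9 kcal/mol, which leaves 0.1 kcal/mol to the computed 20.0 kcal/mol, inside the class's margin of 0.4 kcal/mol; here the class's rule comes nearer.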